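What could a forecaster see here, and what was hidden from it? It was handed the drawing of the reaction, `[H]/N=[CH:6]\C.C=[CH:4][O:3]C>>[H]/N=[C:6](\C)[O:3]C.C=[CH2:4]`, with the list of the bonds that change. Every number of the calculation stayed out of its sight. Partner A is `[H]/N=[CH:6]\C`, which bears C6 and H6, and partner B is `C=[CH:4][O:3]C`, which bears O3 and C4.

What do the drawn structures say? In partner A, C6 is doubly bonded to nitrogen and bears a methyl group and H6. In partner B, C4 is the inner carbon of a carbon-carbon double bond and bears O3, and O3 bears a methyl group. C4-H6 forms and O3-C6 forms, while C6-H6 breaks and C4-O3 breaks. In the products, C6 bears O3 in place of H6, and C4 bears the former H6 in place of O3. The two products are `[H]/N=[C:6](\C)[O:3]C` and `C=[CH2:4]`. The reacting atoms C4, H6, C6 and O3 form a ring of four atoms at the transition state.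

How high should the barrier be? The forecaster pictured a four-center exchange that would trade two single bonds between the partners. It reasoned that the orbital phases would not allow both new bonds to form smoothly at once. It expected H6 to have to bridge two carbons in a bent arrangement. It therefore expected a barrier in the range typical of thermally forbidden four-center metatheses.

Where on the path should the transition state lie? The forecaster reasoned that the two sides should lie close in energy. It concluded that the transition state should sit near the middle of the path.

How should the bonds at that point look? The forecaster pictured H6 roughly midway between C6 and C4. It expected O3 to stand still distant from C6. It reasoned that carbon-oxygen bonds would be long and would form late relative to the hydrogen shift.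

With that, the reasoning from the drawing ends and the calculation begins. Unless something else is named, an energy here is an electronic energy at ωB97M-V/def2-TZVP on geometries from B3LYP-D3(BJ)/def2-SVP in the gas phase, and a barrier is counted from the separated molecules.

What kind of path connects the two sides, and how high is its summit? The path runs in one stage. In the calculation, the barrier in electronic energy above the separated molecules in the gas phase, always with the saddle point and the minima on both sides as optimised at B3LYP-D3(BJ)/def2-SVP, comes to 83.2 kcal/mol at B3LYP-D3(BJ)/def2-SVP, 91.6 kcal/mol at M06-2X/def2-TZVP and 91.3 kcal/mol at ωB97M-V/def2-TZVP. The blind forecast of 62.0 kcal/mol for the barrier in electronic energy above the separated molecules at ωB97M-V/def2-TZVP//B3LYP-D3(BJ)/def2-SVP in the gas phase lies 29.3 kcal/mol under the calculated value. Computed between its two ends, the exchange comes out with a reaction energy in electronic energy between the separate, relaxed molecules of the two sides at ωB97M-V/def2-TZVP//B3LYP-D3(BJ)/def2-SVP in the gas phase that comes to -12.7 kcal/mol. At this level, the exchange runs further downhill than the forecaster expected when it put the two sides close in energy.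

How does the climb divide between the two partners? The 56.5 kcal/mol of electronic energy to distort partner A, the 37.2 kcal/mol of electronic energy to distort partner B and the electronic interaction energy of -10.5 kcal/mol between them add up to the barrier of 83.2 kcal/mol in electronic energy above the separated molecules at B3LYP-D3(BJ)/def2-SVP in the gas phase. The electronic distortion energy of partner B at B3LYP-D3(BJ)/def2-SVP in the gas phase, 37.2 kcal/mol, is smaller than that of partner A, 56.5 kcal/mol. The frontier orbitals of the two molecules come next. The gap from the HOMO of partner B to the LUMO of partner A at B3LYP-D3(BJ)/def2-SVP, 6.1 eV, is smaller than the gap from the HOMO of partner A to the LUMO of partner B at B3LYP-D3(BJ)/def2-SVP, 7.8 eV.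

What does the optimised saddle point look like, bond by bond? The new bond between oxygen and carbon ends the path with O3-C6 at 1.35 Å at the product end of the path, and the saddle point has O3-C6 at 1.69 Å at the transition state. The forecast of 1.95 Å for O3-C6 is 0.26 Å longer than the calculated value. The bond that H6 gives up opens the path with C6-H6 at 1.10 Å at the reactant end of the path and reaches C6-H6 at 1.58 Å at the transition state. The forecast of 1.38 Å for C6-H6 is 0.20 Å shorter than the calculated value. The remaining pair of the ring shows C4-H6 at 1.27 Å and C4-O3 at 1.54 Å.

What do the electrons say about these four bonds? The charges are IAO charges and the bond orders are of Wiberg's kind, in the IAO basis, at B3LYP-D3(BJ)/def2-SVP. Among the new bonds, the bond order of C4-H6 at the transition state, 0.58, and that of O3-C6, 0.55, are about the same. Among the old bonds, the bond order of C4-O3 at the transition state, 0.72, is larger than that of C6-H6, 0.26.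

How is the charge shared out among the four ring atoms? The carbon that receives oxygen opens the path with a charge of 0.07 e on C6 at the reactant end of the path and arrives at a charge of 0.27 e on C6 at the transition state. The migrating hydrogen goes from a charge of 0.13 e on H6 at the reactant end of the path to a charge of 0.05 e on H6 at the transition state. The migrating oxygen goes from a charge of -0.33 e on O3 at the reactant end of the path to a charge of -0.25 e on O3 at the transition state. The vinyl carbon runs from a charge of 0.07 e on C4 at the reactant end of the path to a charge of -0.01 e on C4 at the transition state.

How far along the way does the saddle point stand, then? For the bonds that form, C4-H6 has made 61% of its change in bond order, and O3-C6 has made 51% of its change in bond order. For the bonds that break, C6-H6 has made 71% of its change in bond order, and C4-O3 has made 32% of its change in bond order. On average the four forming and breaking bonds stand at 54% of their change in bond order, and the structure has a synchronicity of 0.85 at the transition state. The blind forecast that the transition state would be central holds: the transition state is central.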